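I read the drawing first. `C[C:2](=[CH2:9])[C:8](F)=[CH2:6].N#Cc1cccc([CH:4]=[O:1])c1>>C[C:2]1=[C:8](F)[CH2:6][C@@H:4](c2cccc(C#N)c2)[O:1][CH2:9]1`. The methyl group sits on C2, next to the methylene end C9. The fluorine sits on C8, next to the methylene end C6. C4 is the aldehyde carbon, bonded to O1 and to a ring with a cyano group meta to it. C6-C4 forms and C9-O1 forms. C8-C2 rises to a double bond. C6-C8 drops to a single bond, C2-C9 drops to a single bond, and C4-O1 drops to a single bond. The product ring holds six atoms.

As drawn, from left to right, this step is a hetero-Diels-Alder reaction of a diene with a heterodienophile.

Now I follow the forecaster's reasoning. The forecaster thought the methyl group on C2 a weak donor. It reasoned that the fluorine on C8 would donate and withdraw at once. The forecaster expected the strong, polar carbonyl pi bond to keep the barrier up. It reasoned that the cyano group would make C4 more electrophilic and give some relief. The forecaster reasoned that three pi bonds would give way to two new single bonds and a new ring double bond. It expected the methyl group and the fluorine to stabilise that double bond. It reasoned that losing the carbonyl pi bond and the conjugation of the aldehyde with its ring would cut the gain. The step should still be clearly downhill in electronic energy.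

I need my ground fixed before any energy. The setting, unless another is named: electronic energy, ωB97M-V/def2-TZVP//B3LYP-D3(BJ)/def2-SVP, the gas phase, with a barrier measured from the separated molecules. This step's numbers are for its exo transition state.

I take the height of the saddle point now. The calculation gives a 25.5 kcal/mol barrier at ωB97M-V/def2-TZVP//B3LYP-D3(BJ)/def2-SVP in the gas phase, in electronic energy, above the separated molecules. The blind forecast of 27.5 kcal/mol for the barrier in electronic energy above the separated molecules at ωB97M-V/def2-TZVP//B3LYP-D3(BJ)/def2-SVP in the gas phase turned out 2.0 kcal/mol too high, which counts as a hit.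

I go on to the next kind of energy. With zero-point energy included, I write down a 26.8 kcal/mol barrier at ωB97M-V/def2-TZVP//B3LYP-D3(BJ)/def2-SVP in the gas phase, in electronic energy with zero-point energy, above the separated molecules.

The enthalpy of activation is the heat content of the saddle point minus that of the starting point, with zero-point and thermal motion included at constant pressure. I write down a 26.3 kcal/mol barrier at ωB97M-V/def2-TZVP//B3LYP-D3(BJ)/def2-SVP in the gas phase, in enthalpy, above the separated molecules.

Next I note a 39.5 kcal/mol barrier at ωB97M-V/def2-TZVP//B3LYP-D3(BJ)/def2-SVP in the gas phase, in free energy (harmonic, 1 atm), above the separated molecules. Treating the low modes differently, I note a 40.7 kcal/mol barrier at ωB97M-V/def2-TZVP//B3LYP-D3(BJ)/def2-SVP in the gas phase, in free energy (low modes after Grimme, 1 atm), above the separated molecules. I change the standard state and keep the harmonic treatment, and I have a 37.6 kcal/mol barrier at ωB97M-V/def2-TZVP//B3LYP-D3(BJ)/def2-SVP in the gas phase, in free energy (harmonic, 1 M), above the separated molecules. With both changes in place, I settle on a 38.8 kcal/mol barrier at ωB97M-V/def2-TZVP//B3LYP-D3(BJ)/def2-SVP in the gas phase, in free energy (low modes after Grimme, 1 M), above the separated molecules.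

Now I move the zero. The two partners can start as a complex. From there I get a 28.8 kcal/mol barrier at ωB97M-V/def2-TZVP//B3LYP-D3(BJ)/def2-SVP in the gas phase, in electronic energy, above the complex of the two partners. I also get a 31.2 kcal/mol barrier at ωB97M-V/def2-TZVP//B3LYP-D3(BJ)/def2-SVP in the gas phase, in free energy (low modes after Grimme, 1 M), above the complex of the two partners.

That leaves the end of the path. The step has a reaction energy of -19.7 kcal/mol at B3LYP-D3(BJ)/def2-SVP in the gas phase, in electronic energy, between the minima at the two ends of the path. It has a reaction energy of -22.5 kcal/mol at ωB97M-V/def2-TZVP//B3LYP-D3(BJ)/def2-SVP in the gas phase, in electronic energy, between the minima at the two ends of the path. It has a reaction energy of -25.9 kcal/mol at ωB97M-V/def2-TZVP//B3LYP-D3(BJ)/def2-SVP in the gas phase, in electronic energy, between the separate, relaxed molecules of the two sides. The blind forecast of -17.0 kcal/mol for the reaction energy in electronic energy between the separate, relaxed molecules of the two sides at ωB97M-V/def2-TZVP//B3LYP-D3(BJ)/def2-SVP in the gas phase turned out 8.9 kcal/mol too high.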